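Start with the reaction as drawn, and keep it in front of you: `C[O:3][C:6][CH2:9]c1c(F)c(F)c(F)c(F)c1F>>C[O:3]/[CH:6]=[CH:9]/c1c(F)c(F)c(F)c(F)c1F`. C6 is the carbene carbon, and through O3 it bears a methoxy group. Beside it, C9 bears two hydrogens, one of them H9, and the pentafluorophenyl ring. As drawn, from left to right, this step is a 1,2-shift of hydrogen in a singlet carbene.

What has to change? H9-C6 forms and H9-C9 breaks. C9-C6 rises to a double bond, as the drawn product shows. O3-C6 is drawn single on both sides, so keep it in mind as a bond to check. That leaves you with some open questions. Where does H9 stand at the saddle point? How far has each bond changed there? And which atoms take up or give away electrons on the way?

Begin with the geometry. Does H9 sit nearer one carbon than the other? The optimised structure has H9-C6 at 1.31 Å and H9-C9 at 1.34 Å at the transition state. For scale, you begin with H9-C9 measuring 1.11 Å at the reactant end of the path and finish with H9-C6 measuring 1.09 Å at the product end of the path.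

Distances alone tell you only so much, so turn to the bonding. Bond orders are Wiberg bond orders in the IAO basis and charges are IAO charges. In the calculation, the saddle point has a bond order of 0.45 for H9-C6 at the transition state and a bond order of 0.44 for H9-C9. Is either bond ahead of the other? H9-C9 and H9-C6 are about equally far along at the transition state, and the two forming and breaking bonds have made 50% of their change in bond order on average at the transition state. Where, then, does the saddle point lie between the two ends? The transition state is central, with a synchronicity of 0.95 at the transition state. And the two bonds of the framework? There you find a bond order of 1.40 for C9-C6 at the transition state and a bond order of 1.22 for O3-C6.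

Now the electrons, and here you compare each atom with itself. The carbene carbon has a charge of 0.00 e on C6 at the reactant end of the path, and then a charge of -0.09 e on C6 at the transition state. Its neighbour has a charge of -0.29 e on C9 at the reactant end of the path, and then a charge of -0.19 e on C9 at the transition state. The migrating atom has a charge of 0.15 e on H9 at the reactant end of the path, and then a charge of 0.23 e on H9 at the transition state.

Does anything lie between the two ends of the path? The path runs in one stage.

One note before the heights: energies are given in enthalpy at B3LYP-D3(BJ)/def2-SVP in the gas phase and a barrier is counted from the minimum at the reactant end of the path, unless something else is named. So how high is the climb? The calculation gives a 21.3 kcal/mol barrier at B3LYP-D3(BJ)/def2-SVP in the gas phase, in enthalpy, above the minimum at the reactant end of the path. And where does the step end? It closes with a -54.2 kcal/mol reaction energy at B3LYP-D3(BJ)/def2-SVP in the gas phase, in enthalpy, between the minima at the two ends of the path.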